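In `C[Si](C)(C)[N:3]=[N+:9]=[N-:7].CO[C:8]#[CH:5]>>CO[c:8]1[n:3]([Si](C)(C)C)[n:9][n:7][cH:5]1` two bonds have to be made, N3-C8 and N7-C5, and no bond has to break outright; what has to give way is the multiple bonding in N3-N9 and C8-C5. As drawn, from left to right, this step is a 1,3-dipolar cycloaddition of an azide to an alkyne.

Start with the azide, trimethylsilyl azide, `C[Si](C)(C)[N:3]=[N+:9]=[N-:7]`. Its three nitrogens form an open chain, N3, N9, N7, and both N3-N9 and N9-N7 are drawn as double bonds. N3 carries the trimethylsilyl group through a nitrogen-silicon bond, and that silicon holds three methyl groups. N9, in the middle of the chain, has the formal plus charge. N7, at the outer end, has the formal minus charge and carries no substituent.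

The other reactant is the alkyne methoxyacetylene, `CO[C:8]#[CH:5]`. Its triple bond runs between C8 and C5. C8 carries the methoxy group, attached through oxygen, and C5 carries one hydrogen. The alkyne therefore has a substituted end and a terminal end.

The pairing as drawn joins the silylated nitrogen N3 to the methoxy-bearing carbon C8, and the unsubstituted nitrogen N7 to the hydrogen-bearing carbon C5. The product, `CO[c:8]1[n:3]([Si](C)(C)C)[n:9][n:7][cH:5]1`, is a triazole: a five-membered ring of three nitrogens and two carbons, running C8, N3, N9, N7, C5 and back to C8. The silicon stays on N3 and the methoxy group stays on C8, so these two groups end up on neighbouring ring atoms. The hydrogen stays on C5, which is now bonded to N7.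

Nothing leaves in this step, and no hydrogen moves: every atom of both reactants is found in the product. The nitrogen-silicon bond and the bond from C8 to the methoxy oxygen stay in place, and the methyl groups on silicon and on oxygen keep all their bonds. The reacting atoms are N3, N9, N7, C5 and C8, and at the saddle point they form a ring of five atoms.

A bond's progress is the share made of its change in Wiberg bond order from end to end of the path; the energies, electronic, in the gas phase, at B3LYP-D3(BJ)/def2-SVP, count from the complex of the two partners. The step has a barrier of 22.9 kcal/mol and a reaction energy of -66.5 kcal/mol. The saddle point has N3-C8 at 2.11 Å (bond order 0.30) and N7-C5 at 2.24 Å (bond order 0.29). On the mean the two forming bonds have come 23% of their way at the saddle point; the 145 steps of its class computed alike show a median of 22%, eight of ten between 21% and 24%: this step lies at the upper edge of that span, within a point of its end. Halved at the median of their reaction energies, -66.6 kcal/mol, these steps show a median of 21% at the saddle points of the more downhill half and of 22% in the other half: within a point of each other: in this class the two halves do not part; this step is of the less downhill half. From class to class: of the 87 classes computed alike, the third whose median reaction energies are the most downhill (-107.9 kcal/mol to -31.5 kcal/mol) has its classes' saddle points at a median of 27%, the middle third 39%, the third at the uphill end (-9.5 kcal/mol to +39.7 kcal/mol) 51%; this step's class, at -66.6 kcal/mol, is of the first third; for related steps textbooks know this direction, the more downhill the earlier the saddle point, as the Hammond postulate. A next step of this step's class has 2 points to allow for around the class's median: eight of ten or more of its steps keep within that.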